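What changes in this ring closure when the chlorine on the alkyne becomes a bromine?

Start with the drawings. One molecule, `COC(=O)c1cccc([C:9]#[N+:8][S-:6])c1`, has a carbon, C9, joined to N8, and N8 is joined to S6; C9 also carries the aryl ring with its ester group. The other molecule is `[CH:5]#[C:1]Cl` in the chloro member and `[CH:5]#[C:1]Br` in the bromo member. Its two carbons are C1, which bears the halogen, and C5, which bears a hydrogen. C9-C1 is a new bond, and so is S6-C5. The products, `COC(=O)c1cccc(-[c:9]2[n:8][s:6][cH:5][c:1]2Cl)c1` and `COC(=O)c1cccc(-[c:9]2[n:8][s:6][cH:5][c:1]2Br)c1`, each carry a five-membered ring. The halogen is the one change, and it stands directly on C1, an atom that gains a bond; C5 is its neighbour.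

Three questions are open. What does the swap do to the barrier? Do the two new bonds keep pace with each other in both members? What becomes of the charge on C1?

Begin with the energies: the level is ωB97M-V/def2-TZVP//B3LYP-D3(BJ)/def2-SVP in the gas phase and the energies are given in electronic energy, unless something else is named; a barrier is counted from the separated molecules. Now the barrier itself: going from the chloro member to the bromo member lowers the barrier in electronic energy above the separated molecules at ωB97M-V/def2-TZVP//B3LYP-D3(BJ)/def2-SVP in the gas phase by 1.1 kcal/mol, from 12.0 kcal/mol to 10.9 kcal/mol.

Next, look inside each transition state. For this part, charges are IAO charges and bond orders are Wiberg bond orders in the IAO basis, at B3LYP-D3(BJ)/def2-SVP. The halogen sits on C1. The bond to ask about is therefore C9-C1, set beside S6-C5: which of them has come further? At the transition state of the chloro member, S6-C5 and C9-C1 are about equally far along, and S6-C5 and C9-C1 are about equally far along at the transition state of the bromo member. And where on the path does this point lie? In the calculation, the transition state is early in both members.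

How do the two members compare in overall progress and in the charges on the other reacting atoms? The two members are about the same in the mean share of their change in bond order that the two forming bonds have made, the charge on C9, the charge on S6, the charge on C5 and the synchronicity, all at the transition state.

Now C1 itself, the atom bearing the halogen. The optimised structures show that the charge on C1 at the transition state of the bromo member, -0.22 e, is more negative than that at the transition state of the chloro member, -0.16 e.

Where does the step end? The reaction energy in electronic energy between the separate, relaxed molecules of the two sides at ωB97M-V/def2-TZVP//B3LYP-D3(BJ)/def2-SVP in the gas phase for the chloro member, -91.3 kcal/mol, and that for the bromo member, -91.0 kcal/mol, are about the same.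

Finally, the barrier once more, from the method used for the geometries: the barrier in electronic energy above the separated molecules at B3LYP-D3(BJ)/def2-SVP in the gas phase for the chloro member, 8.2 kcal/mol, and that for the bromo member, 7.3 kcal/mol, are about the same.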